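Let us start with what is drawn. The ylide `C/[N+:1]([CH2-:4])=[CH:5]\C#N` has a methyl group on N1, a bare methylene end at C4, and a cyano group on C5. Its partner `CO/[CH:7]=[CH:9]/C` carries a methoxy group on C7 and a methyl group on C9. C5-C7 forms and C4-C9 forms, so a five-membered ring closes, and we get `CO[C@H]1[C@H](C)CN(C)[C@H]1C#N`. The approach we look at is the exo one. Endo and exo go by the alkene's methyl group here, and not by its ether group.

What would one say with no computer at hand? The forecaster reasoned that the cyano group makes the ylide more stable and, probably mistakenly, that it makes C4 the nucleophilic end, which in the usual picture is the cyano-bearing C5. It reasoned that the methoxy group pushes density onto C9, so that the supposedly nucleophilic methylene would meet an electron-rich carbon. On that premise the forecaster judged the charge pairing to be poor for both new bonds, and it thought the alkene a poor partner for lack of low-lying empty orbitals. A raised barrier was therefore expected. For the reaction energy, the forecaster argued that two new sigma bonds replacing pi bonding should release much energy. It thought that the stabilised ylide, the lost conjugation of the alkene and the adjacent substituents of the product would temper that release.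

Now we need a convention: unless something else is named, an energy here is an electronic energy at ωB97M-V/def2-TZVP on geometries from B3LYP-D3(BJ)/def2-SVP in the gas phase, and a barrier is counted from the separated molecules. For this saddle point the calculation gives a barrier of 4.8 kcal/mol in electronic energy above the separated molecules at ωB97M-V/def2-TZVP//B3LYP-D3(BJ)/def2-SVP in the gas phase. On the height of the climb, the blind forecast of 21.0 kcal/mol for the barrier in electronic energy above the separated molecules at ωB97M-V/def2-TZVP//B3LYP-D3(BJ)/def2-SVP in the gas phase lies 16.2 kcal/mol over the calculated value. The ring closure itself comes with a -61.9 kcal/mol reaction energy in electronic energy between the separate, relaxed molecules of the two sides at ωB97M-V/def2-TZVP//B3LYP-D3(BJ)/def2-SVP in the gas phase. The blind forecast of -38.0 kcal/mol for the reaction energy in electronic energy between the separate, relaxed molecules of the two sides at ωB97M-V/def2-TZVP//B3LYP-D3(BJ)/def2-SVP in the gas phase lies 23.9 kcal/mol over the calculated value.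

From where do we count? The two partners form a complex on the way in, and from that zero we find a barrier of 11.2 kcal/mol in electronic energy above the complex of the two partners at ωB97M-V/def2-TZVP//B3LYP-D3(BJ)/def2-SVP in the gas phase. At the level of the geometries, counted from the complex of the two partners the barrier in electronic energy at B3LYP-D3(BJ)/def2-SVP in the gas phase is 8.4 kcal/mol higher than counted from the separated molecules. Keep basis-set superposition in mind: with a double-zeta basis, partners that sit close use each other's basis functions, so the complex and the saddle point both come out a few kcal/mol too low relative to the separated molecules.

Next we keep the geometries and change the level. Side by side, on the geometries optimised at B3LYP-D3(BJ)/def2-SVP, the saddle point's and those of the minima on both sides, the barrier in electronic energy above the separated molecules in the gas phase comes to 1.2 kcal/mol at B3LYP-D3(BJ)/def2-SVP, 4.6 kcal/mol at B3LYP-D3(BJ)/def2-TZVP, 6.2 kcal/mol at ωB97X-D/def2-TZVP and 4.8 kcal/mol at ωB97M-V/def2-TZVP. Against the geometry's own level, in electronic energy in the gas phase, the change from B3LYP-D3(BJ)/def2-SVP to B3LYP-D3(BJ)/def2-TZVP//B3LYP-D3(BJ)/def2-SVP raises the barrier, counted from the separated molecules, by 3.4 kcal/mol. For the other functional, in electronic energy in the gas phase, the change from B3LYP-D3(BJ)/def2-SVP to ωB97X-D/def2-TZVP//B3LYP-D3(BJ)/def2-SVP raises the barrier, counted from the separated molecules, by 5.0 kcal/mol.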